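This case begins with what a forecaster had in hand before any calculation: the structures of reactant and products, the list of bonds that change, the level, the medium and the question put. It had no energy, no distance and no bond order from the calculation. The step, with its reacting atoms labelled, is `CCS[C@H]1C[C@@H:4]2[N:2]=[N:6][C@@:1]1(C)[N:3]=[N:5]2>>CCS[C@H]1C[CH:4]=[N:2][N:6]=[C:1]1C.[N:5]#[N:3]`. The step drawn here, read from left to right, is a retro-Diels-Alder loss of dinitrogen from the bicyclic adduct of an azine and an alkene.

The drawing can be read with no computation at all. The reactant is a bicycle with C1 and C4 as bridgeheads, joined by three bridges of two atoms each. N2 and N6 make up one bridge and N3 and N5 another, each with a nitrogen-nitrogen double bond, and two carbons make up the third. C1 carries a methyl group, C4 carries a hydrogen, and the ethylthio group stands on the bridge carbon bonded to C1. Two bonds break, C1-N3 and N5-C4, and N3 and N5 leave as dinitrogen. C1-N6 and C4-N2 rise to a double bond, while N2-N6 drops to a single bond. The organic product is a six-membered ring that keeps the ethylthio and methyl groups.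

The forecaster reasoned from these structures that the products would be strongly favoured, with a very stable triple bond created and the remaining ring conjugated. The forecaster concluded that so favourable a step should have an early transition state, close to the reactant in geometry. The forecaster expected C1-N3 to stretch slightly beyond N5-C4, since the methyl group on C1 should help that carbon bear partial radical or cationic character. The forecaster reasoned that the conjugation gained by the product ring should ease the barrier.

The calculation supplies these quantities one at a time, and the discussion can begin with the two bonds that break. For C1-N3, the optimised structures show a C1-N3 distance of 1.48 Å at the reactant end of the path and a C1-N3 distance of 1.83 Å at the transition state. The forecast of 2.05 Å for C1-N3 is 0.22 Å longer than the calculated value. At the other bridgehead, the optimised structures show an N5-C4 distance of 1.48 Å at the reactant end of the path and an N5-C4 distance of 1.79 Å at the transition state. The forecast of 2.00 Å for N5-C4 is 0.21 Å longer than the calculated value. Setting the two saddle-point distances side by side, C1-N3 at the transition state, 1.83 Å, is longer than N5-C4, 1.79 Å.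

Distances alone leave open how much bonding remains in each of these contacts, and bond orders address that question. By bond order is meant the Wiberg bond order in the IAO basis, by charge the IAO charge, at B3LYP-D3(BJ)/def2-SVP. The bond order of C1-N3 at the transition state, 0.55, and that of N5-C4, 0.58, are about the same. Within the ring that stays, the saddle point has C1-N6 with a bond order of 1.25 at the transition state, C4-N2 with a bond order of 1.27 and N2-N6 with a bond order of 1.55. The departing pair of nitrogens appears there with N3-N5 with a bond order of 2.34.

The charges on that departing pair can be read beside those of the reactant. For one nitrogen, the calculation has N3 with a charge of -0.11 e at the reactant end of the path and N3 with a charge of -0.05 e at the transition state. For its partner, the corresponding entries are N5 with a charge of -0.11 e at the reactant end of the path and N5 with a charge of -0.04 e at the transition state.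

How far have the breaking bonds come on the way to the products? C1-N3 has covered 43% of the way to its product bond order, and N5-C4 has covered 40% of the way to its product bond order. On average the two breaking bonds stand at 42% of their change in bond order. At the transition state, C1-N3 and N5-C4 are about equally far along, and along the path C1-N3 and N5-C4 change together. As to the overall shape, the path has a single stage. On the position of the saddle point, the blind forecast that the transition state would be early does not hold: the saddle point is central.

The energies of the step remain to be considered. Energies are given in free energy (harmonic, 1 M) at ωB97M-V/def2-TZVP//B3LYP-D3(BJ)/def2-SVP in the gas phase, unless something else is named, and a barrier is counted from the minimum at the reactant end of the path. Between the two ends of the path, the calculation places a -46.9 kcal/mol reaction energy in free energy (harmonic, 1 M) between the minima at the two ends of the path at ωB97M-V/def2-TZVP//B3LYP-D3(BJ)/def2-SVP in the gas phase.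

Does a continuum medium shift the climb to the saddle point? Going from the gas phase to the SMD (solvation model based on density) continuum model of acetonitrile at B3LYP-D3(BJ)/def2-SVP, in electronic energy, moves the barrier, counted from the reactant at its lowest located minimum, by 0.4 kcal/mol, which counts as about the same. In the other medium treated the same way, going from the gas phase to the SMD (solvation model based on density) continuum model of toluene at B3LYP-D3(BJ)/def2-SVP, in electronic energy, moves the barrier, counted from the reactant at its lowest located minimum, by 0.1 kcal/mol, which counts as about the same.

How high, then, does the saddle point stand above the reactant across the levels tried? With the saddle point and the minima on both sides kept as optimised at B3LYP-D3(BJ)/def2-SVP, the barrier in free energy (harmonic, 1 M) above the minimum at the reactant end of the path in the gas phase comes to 7.0 kcal/mol at B3LYP-D3(BJ)/def2-SVP, 7.0 kcal/mol at B3LYP/6-31G(d), 9.7 kcal/mol at M06-2X/6-31G(d), 8.8 kcal/mol at M06-2X/def2-TZVP and 10.2 kcal/mol at ωB97M-V/def2-TZVP. The blind forecast of 23.0 kcal/mol for the barrier in free energy (harmonic, 1 M) above the minimum at the reactant end of the path at ωB97M-V/def2-TZVP//B3LYP-D3(BJ)/def2-SVP in the gas phase lies 12.8 kcal/mol over the calculated value.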